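I read the structures first. One reactant is `FC(F)[C:7]#[N+:1][S-:6]`, with a difluoromethyl group on C7. The other member has `C[C:7]#[N+:1][S-:6]`, with a methyl group on C7. Both meet the same partner, `CO[C:5]1=[CH:4]CCCC1=O`. In that partner C5 bears the methoxy group and stands next to the ketone carbon. C4 is joined to C5 by the double bond and carries one hydrogen. Two bonds must form: C7-C5 and S6-C4. The product ring runs through C5, C4, S6, N1 and C7. The one change sits directly on C7, an atom that gains a bond. I fix that and move on.

The forecaster reasoned that the difluoromethyl group would withdraw electron density from C7. It thought a more electrophilic C7 would pair better with the alkene. It argued that this reactant would be less stabilized and more reactive. The forecaster judged the difluoromethyl group somewhat larger than methyl, and it expected that to cost a little. The forecaster concluded that the difluoromethyl member would have the lower barrier, and it guessed the size of the gap.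

What follows is electronic energy at ωB97M-V/def2-TZVP on geometries from B3LYP-D3(BJ)/def2-SVP in the gas phase wherever nothing else is named, with each barrier counted from the separated molecules. The blind forecast that the difluoromethyl member would have the lower barrier holds: the barrier in electronic energy above the separated molecules at ωB97M-V/def2-TZVP//B3LYP-D3(BJ)/def2-SVP in the gas phase for the difluoromethyl member, 8.1 kcal/mol, is lower than that for the methyl member, 9.8 kcal/mol. As for the size, the blind forecast of 1.5 kcal/mol for the gap by which the difluoromethyl member would lie below the other, both barriers taken in electronic energy above the separated molecules at ωB97M-V/def2-TZVP//B3LYP-D3(BJ)/def2-SVP in the gas phase, came out 0.2 kcal/mol too small, which counts as a hit. In the calculation, the barrier in electronic energy above the separated molecules at ωB97M-V/def2-TZVP//B3LYP-D3(BJ)/def2-SVP in the gas phase of the methyl member lies 1.7 kcal/mol above that of the difluoromethyl member.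

Now the transition states. I take C7-C5 next, the bond at the changed carbon. C7-C5 at the transition state of the difluoromethyl member, 2.31 Å, is longer than that bond at the transition state of the methyl member, 2.19 Å. Then the sulfur end. S6-C4 at the transition state of the difluoromethyl member, 2.59 Å, is longer than that bond at the transition state of the methyl member, 2.53 Å.

I want bond orders now. The bond orders are of Wiberg's kind, in the IAO basis, at B3LYP-D3(BJ)/def2-SVP. How far have the two forming bonds come? The mean share of their change in bond order that the two forming bonds have made at the transition state of the methyl member, 37%, is larger than that at the transition state of the difluoromethyl member, 31%. The transition state is early in both members. How evenly do they move? The synchronicity at the transition state of the methyl member, 0.92, is larger than that at the transition state of the difluoromethyl member, 0.86.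

Where does the step end? The reaction energy in electronic energy between the separate, relaxed molecules of the two sides at ωB97M-V/def2-TZVP//B3LYP-D3(BJ)/def2-SVP in the gas phase for the methyl member, -42.1 kcal/mol, is higher than that for the difluoromethyl member, -49.9 kcal/mol. I also look at a second set of barriers. The barrier in electronic energy above the separated molecules at B3LYP-D3(BJ)/def2-SVP in the gas phase for the methyl member, 4.9 kcal/mol, is higher than that for the difluoromethyl member, 2.2 kcal/mol.

Does the barrier go along with the C7-C5 distance at the transition state?

In this pair the lower barrier in electronic energy above the separated molecules at ωB97M-V/def2-TZVP//B3LYP-D3(BJ)/def2-SVP in the gas phase goes with the longer C7-C5 distance at the transition state.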